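Take the drawing at its word before asking anything of it. `COC(=O)c1ccc([C@@:5]2(C)[CH2:7][C:3](=O)[O:2]2)cc1` holds a four-membered ring of C5, C7, C3 and O2. C5 carries a methyl group and an aryl ring, and the para position of that ring bears a methyl ester group. C5 is also bonded to the ring oxygen O2. C7 is a plain methylene between C5 and C3. C3 is the carbonyl carbon of the ring, bonded to O2 and C7, with a double bond to a further oxygen. Which bonds must change can be read off too. C7-C5 breaks and O2-C3 breaks, C7-C3 rises to a double bond, and C5-O2 rises to a double bond. The two fragments are the carbonyl compound `COC(=O)c1ccc(C(C)=O)cc1` and the ketene `C=C=O`.

The step drawn here, read from left to right, is a [2+2] cycloreversion of a beta-lactone to a ketene and a carbonyl compound.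

The drawing stops there. It cannot say which of the two ring bonds gives way sooner, how many stages the path has, where its top lies or how high that top stands. Those four things have to be known, and a forecast made from the structures alone gives something to test.

The forecaster reasoned that the sequence would depend on which charge separation was best tolerated. Cutting C7-C5 ahead of O2-C3 would put positive character on C5, and the forecaster judged that the aryl ring, the methyl group and the ring oxygen would stabilise it there. Negative character would land on C7 beside the carbonyl carbon C3, in an arrangement like an ester enolate. Cutting O2-C3 ahead of C7-C5 would instead leave an acyl cation at C3 next to a bare alkoxide, which should be much less favourable. The para ester group was thought to erode the stabilisation at C5 slightly, but the forecaster judged the methyl group and the ring oxygen to outweigh it. The forecaster concluded that C7-C5 would lengthen first and that O2-C3 would follow, all within one stage. The forecaster reasoned that the fragmentation would be strongly uphill because a ketene would be a high-energy product. An uphill step of that kind should have a late transition state, with both ring bonds already stretched. The forecaster thought that the groups on C5 would lower the cost, but that the fragmentation would still be demanding.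

What does the calculation say to all this? The convention comes in here: the level is B3LYP-D3(BJ)/def2-SVP in the gas phase and the energies are given in electronic energy, unless something else is named; a barrier is counted from the minimum at the reactant end of the path. The charges are IAO charges and the bond orders are of Wiberg's kind, in the IAO basis.

Look at the two ring bonds that have to break, C7-C5 and O2-C3, at the opening of the stretch in which the bonds change. 2% into the stretch of the path in which the bonds change, the electronic energy at B3LYP-D3(BJ)/def2-SVP in the gas phase stands at 15.3 kcal/mol above the minimum at the reactant end of the path; C7-C5 is 1.65 Å long (bond order 0.92), O2-C3 is 1.39 Å long (0.98).

Where, then, does the top of the climb lie? The transition state lies at 58% of the stretch of the path in which the bonds change. Now the same two ring bonds at that point, and what they cost there. 58% into the stretch of the path in which the bonds change, the electronic energy at B3LYP-D3(BJ)/def2-SVP in the gas phase stands at 47.5 kcal/mol above the minimum at the reactant end of the path; C7-C5 is 2.42 Å long (bond order 0.28), O2-C3 is 1.61 Å long (0.61). The point at 58% of that stretch is not the path's end: its energy stands 27.3 kcal/mol above the minimum at the product end of the path. The calculation gives a reaction energy of 20.2 kcal/mol in electronic energy between the minima at the two ends of the path at B3LYP-D3(BJ)/def2-SVP in the gas phase.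

How high, then, is the barrier itself? The climb comes out as a barrier of 47.5 kcal/mol in electronic energy above the minimum at the reactant end of the path at B3LYP-D3(BJ)/def2-SVP in the gas phase. Beside it stands a barrier of 54.7 kcal/mol in electronic energy above the minimum at the reactant end of the path at ωB97M-V/def2-TZVP//B3LYP-D3(BJ)/def2-SVP in the gas phase. The blind forecast of 42.0 kcal/mol for the barrier in electronic energy above the minimum at the reactant end of the path at B3LYP-D3(BJ)/def2-SVP in the gas phase lies 5.5 kcal/mol under the calculated value. As to the position of the transition state, the blind forecast that the transition state would be late does not hold: judged by how far the bond changes have come, the transition state is central.

Do the two breaking bonds change together or one after the other? That needs each bond taken alone. C7-C5 reaches half of its change at 44% of the stretch of the path in which the bonds change, and O2-C3 reaches half of its change at 63% of that stretch. And at the top itself? At the transition state, C7-C5 is further along than O2-C3. That leaves the sequence: the blind forecast that C7-C5 would change before O2-C3 along the path has the numbers leaning in its favour: they put C7-C5 ahead, though not by enough on every measure for a firm call.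

How many stages does the path run in? The forecast that the path would run in one stage holds: along the path the bonds change in one stage.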